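Let us put the two molecules on the board: `CC[CH:6]=[N+:9]=[N-:1]` and `c1cc(C[C:2]#[CH:7])co1`. In the diazo compound, C6 carries the ethyl group and one hydrogen, N9 stands in the middle of the chain, and N1 is the terminal nitrogen. In the alkyne, C7 is the end with one hydrogen, and C2 carries the methylene that leads to the furan ring. We have two substituents to watch, then: the ethyl group on C6 and the furylmethyl group on C2.

A ring can close in two ways, and we draw both. The substituted carbon at carbon path is `CC[CH:6]=[N+:9]=[N-:1].c1cc(C[C:2]#[CH:7])co1>>CC[C@@H:6]1[N:9]=[N:1][CH:7]=[C:2]1Cc1ccoc1`. Here C6-C2 forms and N1-C7 forms, and the ethyl and furylmethyl groups end up on adjacent ring atoms. The substituted carbon at nitrogen path is `CC[CH:6]=[N+:9]=[N-:1].c1cc(C[C:2]#[CH:7])co1>>CC[C@H:6]1[N:9]=[N:1][C:2](Cc2ccoc2)=[CH:7]1`. Here C6-C7 forms and N1-C2 forms, and the furylmethyl group ends up on C2, next to N1. Each product is a ring of five atoms, and the triple bond between C2 and C7 becomes a double bond in both, while the double bond between C6 and N9 becomes a single bond.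

From the structures alone, which way should the ring close? The forecaster reasoned that C6 would be the nucleophilic end of the diazo compound and N1 the electrophilic end. It reasoned that the alkyne would be nearly unpolarized and that the furylmethyl group would be a mild donor. It thought that C7 would therefore carry the larger coefficient in the empty orbital, which is probably mistaken, since a donor on C2 tends to put that larger coefficient on C2 itself. The forecaster argued that C6 should bond to C7 and that N1 should bond to C2. It expected a penalty on the other path from the ethyl and furylmethyl groups meeting at the new C6-C2 bond. It judged that the group on C2 would cost little beside the small N1. The forecaster expected that the substituted carbon at nitrogen path would have the lower barrier.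

Unless something else is named, an energy here is an electronic energy at ωB97M-V/def2-TZVP on geometries from B3LYP-D3(BJ)/def2-SVP in the gas phase and a barrier is counted from the separated molecules. On the two barriers, the blind forecast that the substituted carbon at nitrogen path would have the lower barrier does not hold: the barrier in electronic energy above the separated molecules at ωB97M-V/def2-TZVP//B3LYP-D3(BJ)/def2-SVP in the gas phase on the substituted carbon at nitrogen path, 13.5 kcal/mol, and that on the substituted carbon at carbon path, 12.8 kcal/mol, are about the same.

Now to the saddle points in the calculation, and by bond order is meant the Wiberg bond order in the IAO basis, at B3LYP-D3(BJ)/def2-SVP. At each transition state the reacting atoms form a ring of five atoms. We take the substituted carbon at carbon path: C6-C2 stands at 29% of its change in bond order at the transition state of the substituted carbon at carbon path, and N1-C7 stands at 23% of its change in bond order. Then we walk the substituted carbon at nitrogen path: C6-C7 stands at 29% of its change in bond order at the transition state of the substituted carbon at nitrogen path, and N1-C2 stands at 21% of its change in bond order.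

Setting the two barriers side by side, the barrier in electronic energy above the separated molecules at ωB97M-V/def2-TZVP//B3LYP-D3(BJ)/def2-SVP in the gas phase of the substituted carbon at carbon path and that of the substituted carbon at nitrogen path lie 0.7 kcal/mol apart, which counts as about the same. The substituted carbon at carbon path and the substituted carbon at nitrogen path lie too close to name a winner.

What can we say of the transition states themselves? The transition state is early in both paths. For the forming bonds as a pair, the mean share of their change in bond order that the two forming bonds have made at the transition state of the substituted carbon at nitrogen path, 25%, and that at the transition state of the substituted carbon at carbon path, 26%, are about the same. The next quantity on the board is synchronicity: the synchronicity at the transition state of the substituted carbon at carbon path, 0.89, is larger than that at the transition state of the substituted carbon at nitrogen path, 0.83.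

Beyond each saddle point lie the products, and in the computed energies the reaction energy in electronic energy between the separate, relaxed molecules of the two sides at ωB97M-V/def2-TZVP//B3LYP-D3(BJ)/def2-SVP in the gas phase on the substituted carbon at nitrogen path, -61.2 kcal/mol, and that on the substituted carbon at carbon path, -60.4 kcal/mol, are about the same. The geometry method has its own pair of barriers: the barrier in electronic energy above the separated molecules at B3LYP-D3(BJ)/def2-SVP in the gas phase on the substituted carbon at nitrogen path, 10.0 kcal/mol, and that on the substituted carbon at carbon path, 9.2 kcal/mol, are about the same.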